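I start with what is drawn. The diene is `CO[C:7]([CH:2]=[CH2:1])=[CH2:4]`. C7 carries the methoxy group, and C1 and C4 are its two methylene ends. The other molecule is `O=C[C:9](Cl)=[CH2:6]`. C9 carries the chlorine and the aldehyde group, and C6 is a bare methylene end. C1-C9 forms and C4-C6 forms. C2-C7 rises to a double bond, while C1-C2, C4-C7 and C6-C9 drop to single bonds. The product `COC1=CC[C@](Cl)(C=O)CC1` is a six-membered ring.

How high is the climb? The forecaster reasoned that the methoxy group pushes electron density into the diene. It reasoned that the aldehyde group lowers the acceptor orbital of the other molecule. With such a match it expected a barrier below that of the unsubstituted parent pair. It also expected the exo arrangement and the chlorine on C9 to add something to the climb. For the reaction energy, the forecaster reasoned that two pi bonds become two sigma bonds, and it expected a strong release of energy.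

Now I need a convention: what follows is electronic energy at ωB97M-V/def2-TZVP on geometries from B3LYP-D3(BJ)/def2-SVP in the gas phase wherever nothing else is named, with each barrier counted from the separated molecules. This step's numbers are for its exo transition state. The saddle point then has a barrier in electronic energy above the separated molecules at ωB97M-V/def2-TZVP//B3LYP-D3(BJ)/def2-SVP in the gas phase that comes to 15.7 kcal/mol. On this height, the blind forecast of 13.0 kcal/mol for the barrier in electronic energy above the separated molecules at ωB97M-V/def2-TZVP//B3LYP-D3(BJ)/def2-SVP in the gas phase lies 2.7 kcal/mol under the calculated value. Across the whole step the calculation finds a -49.3 kcal/mol reaction energy in electronic energy between the separate, relaxed molecules of the two sides at ωB97M-V/def2-TZVP//B3LYP-D3(BJ)/def2-SVP in the gas phase. The blind forecast of -40.0 kcal/mol for the reaction energy in electronic energy between the separate, relaxed molecules of the two sides at ωB97M-V/def2-TZVP//B3LYP-D3(BJ)/def2-SVP in the gas phase lies 9.3 kcal/mol over the calculated value.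

The same saddle point carries other numbers. I go kind by kind. With vibrations at rest, going from electronic energy to electronic energy with zero-point energy at B3LYP-D3(BJ)/def2-SVP in the gas phase raises the barrier, counted from the separated molecules, by 1.7 kcal/mol. Next, going from electronic energy to enthalpy at B3LYP-D3(BJ)/def2-SVP in the gas phase raises the barrier, counted from the separated molecules, by 1.1 kcal/mol. Then comes the free energy, and I get a barrier in free energy (harmonic, 1 atm) above the separated molecules at ωB97M-V/def2-TZVP//B3LYP-D3(BJ)/def2-SVP in the gas phase that comes to 30.5 kcal/mol.

Soft vibrations need care. In the treatment after Grimme, each vibration's entropy lies between that of a harmonic oscillator and that of a free rotor, closer to the rotor the softer the vibration, while zero-point energy and enthalpy stay harmonic. Treated this way, the step has a barrier in free energy (low modes after Grimme, 1 atm) above the separated molecules at ωB97M-V/def2-TZVP//B3LYP-D3(BJ)/def2-SVP in the gas phase that comes to 31.1 kcal/mol. Last, I change the standard state and arrive at a barrier in free energy (low modes after Grimme, 1 M) above the separated molecules at ωB97M-V/def2-TZVP//B3LYP-D3(BJ)/def2-SVP in the gas phase that comes to 29.2 kcal/mol.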